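The forecaster could see the drawn structures and the bonds that change, and it could see none of the calculated numbers. This is the step as drawn: `[H]/N=c1/n([nH]c(=O)c2n([C@H:1]3[C@:4]([O:7][C:2](=[O:8])C)([C@H](O)[C@H](O3)CO)C)cnc21)N>>[OH:8][C:2](=[O:7])C.[nH]1c(c2c(/c(n1N)=N\[H])ncn2[C:1]1O[C@H](CO)[C@H]([C:4]=1C)O)=O`. Read left to right, the step is a loss of acetic acid from an acetate. The reactant holds a five-membered ring with one oxygen in it. C1 and C4 are neighbours in that ring. C1 carries H1, the ring oxygen and a nitrogen of the fused heterocycle. C4 carries a methyl group and the acetate oxygen O7. C2 is the acetate carbon, and O8 is its carbonyl oxygen. Reading the two sides against each other, O8-H1 forms, while O7-C4 and C1-H1 break. As drawn, C2-O8 becomes single, C2-O7 turns into a double bond and C4-C1 turns into a double bond.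

The forecaster pictured a single cyclic step with O8 pulling H1 off C1 and O7-C4 breaking. The forecaster reasoned that O7-C4 should stretch well ahead of the proton transfer. It thought the transition state would look like an ion pair, with positive charge at C4 and acetate-like charge on the carboxyl group. The forecaster argued that a tertiary C4 with its methyl group should favour this polarization and help the barrier. The forecaster also reasoned that electronegative groups on the neighbouring carbons should offset part of that benefit. The forecaster reasoned that separated charge would get no support in the gas phase, and that this would weigh on the barrier. The forecaster expected O7-C4 to be heavily stretched at the transition state and C1-H1 only moderately stretched.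

Next comes the calculation. The neural network potential OrbMol v2 produced coordinates and energies. The potential approximates ωB97M-V in def2-TZVPD. Each electronic energy includes a correction from a small network trained on related steps at the potential's target DFT level. Gas-phase electronic energy is meant, measured from the reactant-side minimum. For the step as drawn, the calculation arrives at an activation barrier of 52.9 kcal/mol. The blind forecast of 43.0 kcal/mol for the barrier turned out 9.9 kcal/mol too low. The two sides of the step differ by a reaction energy that comes to 2.8 kcal/mol from start to end of the path, the products staying together as one complex. One starting conformer stands behind the barrier.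

Now the geometry, one bond at a time. GFN2-xTB supplied the Wiberg bond orders. Around the acetate carbon C2, the computation finds C2-O8 with a bond order of 1.40 at the saddle and C2-O7 with a bond order of 1.46. In the ring, the computed structure has C4-C1 with a bond order of 1.27. H1 and its new partner appear with O8-H1 with a bond order of 0.38. The geometries of that pair give O8-H1 measuring 1.30 Å at the saddle and an O8-H1 distance of 0.98 Å at the path's product end.

Now the O7-C4 bond that breaks. The computation shows O7-C4 with a bond order of 0.27 at the saddle point. The optimised structures have O7-C4 of length 1.44 Å at the reactant end of the path and an O7-C4 distance of 2.09 Å at the transition state. The forecast of 2.25 Å for O7-C4 lay 0.16 Å too long.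

Then comes C1-H1, the other bond that breaks. Its computed bond order gives C1-H1 with a bond order of 0.45. The two geometries supply a C1-H1 distance of 1.09 Å at the path's start and a C1-H1 distance of 1.30 Å in the transition state. The forecast of 1.27 Å for C1-H1 lay 0.03 Å too short. Zero-point energy is left out of the electronic energies, and a hydrogen moves in this step. Not drawn is a hydrogen bond at the saddle point and at the end, from a hydroxyl hydrogen to O7. The drawing leaves out a hydrogen bond from H1 to a bridging oxygen, present at the saddle point and at the end. Not drawn is a hydrogen bond at the start, from a hydroxyl hydrogen to O8.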